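Notes to self, reading `COC(=O)C[C:1]#[N+:8][N-:5]/[CH:2]=[N:3]/C>>COC(=O)C[c:1]1[n:3](C)[cH:2][n:5][n:8]1` for what sits at the reacting atoms: C1 carries a methylene group that leads on to a methyl ester, N3 carries a methyl group, and C2 carries one hydrogen. The step drawn here, read from left to right, is a ring closure of an N-imidoyl nitrile imine to a 4H-1,2,4-triazole. The reactant `C/[N:3]=[CH:2]/[N-:5][N+:8]#[C:1]CC(=O)OC` has no ring. Its reacting part is a run of five atoms, C1, N8, N5, C2, N3, with a triple bond between C1 and N8, a formal plus on N8, a formal minus on N5, and a double bond between C2 and N3. The two ends of that run, C1 and N3, are the atoms that meet: C1-N3 forms, the one new bond drawn. C1-N8 drops from a triple to a double bond. N5-C2 rises to a double bond. C2-N3 drops to a single bond. The product `COC(=O)C[c:1]1[n:8][n:5][cH:2][n:3]1C` is a five-membered ring with no formal charges, where N3 now bears C1, C2 and its methyl group, and C1 bears N3, N8 and the methylene group. The geometries come from B3LYP-D3(BJ)/def2-SVP; the barriers, electronic energies in the gas phase, count from the reactant at its lowest located minimum. At B3LYP-D3(BJ)/def2-SVP this step's barrier is 5.0 kcal/mol, at ωB97M-V/def2-TZVP 3.3 kcal/mol: a move by -1.7 kcal/mol. The moves of 65 steps computed alike in its class have the median -1.1 kcal/mol; the middle eight tenths reach from -1.8 kcal/mol to -0.8 kcal/mol: this step lies inside that span. The ωB97M-V/def2-TZVP barrier of a next step computed alike is estimated from its B3LYP-D3(BJ)/def2-SVP barrier by adding the class's median, and 0.7 kcal/mol is the allowance: the sum lay that near in eight of ten or more of the steps counted. By themselves this step's two barriers differ by 1.7 kcal/mol; after the median is added the sum, 3.9 kcal/mol, stands 0.6 kcal/mol away, within the allowance. This step is not among the 65 steps counted.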